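Student: If a paper quotes a barrier for this ring contraction, how far does that number depend on the level it was obtained at?

Tutor: Let us look at the step before we look at any number. The reactant `C[c:8]1[n:2][c:9](=O)[o:3][n:7]1C` is a five-membered ring made of C8, N2, C9, O3 and N7. C8 carries a methyl group and sits between N2 and N7. N7 carries the other methyl group and is bonded to O3. C9 sits between N2 and O3 and bears the carbonyl oxygen outside the ring. In the product `C[C:8]1([N:2]=[C:9]=O)[O:3][N:7]1C` the atoms C8, O3 and N7 make a three-membered ring, and C8 holds an isocyanate group through N2. Reading one drawing against the other, C8-O3 forms and C9-O3 breaks. O3 thus moves from C9 to C8 while it stays bonded to N7. At the saddle point the reacting atoms form a ring of four atoms.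

The saddle point and the minima on both sides were optimised at B3LYP-D3(BJ)/def2-SVP; every other level is a single point on those geometries. Two questions are open. How high is the climb at the geometry's own level? And how far does the number move when the level is changed?

A convention comes before any energy: energies are given in electronic energy at B3LYP-D3(BJ)/def2-SVP in the gas phase, unless something else is named, and a barrier is counted from the minimum at the reactant end of the path. For the step at the geometry's own level the calculation gives a 66.7 kcal/mol barrier in electronic energy above the minimum at the reactant end of the path at B3LYP-D3(BJ)/def2-SVP in the gas phase. The product end lies at a 31.4 kcal/mol reaction energy in electronic energy between the minima at the two ends of the path at B3LYP-D3(BJ)/def2-SVP in the gas phase.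

Now we go through the other levels by name, starting with the one that keeps the same basis set. There the calculation gives a 67.0 kcal/mol barrier in electronic energy above the minimum at the reactant end of the path at B3LYP/def2-SVP//B3LYP-D3(BJ)/def2-SVP in the gas phase. Set against the starting value, in electronic energy in the gas phase, the change from B3LYP-D3(BJ)/def2-SVP to B3LYP/def2-SVP//B3LYP-D3(BJ)/def2-SVP moves the barrier, counted from the minimum at the reactant end of the path, by 0.3 kcal/mol, which counts as about the same. For the reaction energy the calculation gives a 31.2 kcal/mol reaction energy in electronic energy between the minima at the two ends of the path at B3LYP/def2-SVP//B3LYP-D3(BJ)/def2-SVP in the gas phase.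

Next come the two levels with the other basis set. The calculation gives a 70.1 kcal/mol barrier in electronic energy above the minimum at the reactant end of the path at M06-2X/def2-TZVP//B3LYP-D3(BJ)/def2-SVP in the gas phase, along with a 28.5 kcal/mol reaction energy in electronic energy between the minima at the two ends of the path at M06-2X/def2-TZVP//B3LYP-D3(BJ)/def2-SVP in the gas phase. As for the shift, in electronic energy in the gas phase, the change from B3LYP-D3(BJ)/def2-SVP to M06-2X/def2-TZVP//B3LYP-D3(BJ)/def2-SVP raises the barrier, counted from the minimum at the reactant end of the path, by 3.4 kcal/mol.

What does the remaining level give? The calculation yields a 66.6 kcal/mol barrier in electronic energy above the minimum at the reactant end of the path at ωB97M-V/def2-TZVP//B3LYP-D3(BJ)/def2-SVP in the gas phase, along with a 30.1 kcal/mol reaction energy in electronic energy between the minima at the two ends of the path at ωB97M-V/def2-TZVP//B3LYP-D3(BJ)/def2-SVP in the gas phase. As for its shift, in electronic energy in the gas phase, the change from B3LYP-D3(BJ)/def2-SVP to ωB97M-V/def2-TZVP//B3LYP-D3(BJ)/def2-SVP moves the barrier, counted from the minimum at the reactant end of the path, by 0.2 kcal/mol, which counts as about the same.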